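Notes to self, reading the drawing: the reacting atoms are one ring carbon and the two oxygens in a chain on it, and the ring carbon across from that carbon carries two acetoxymethyl groups. Here is the step as drawn: `CC(=O)OCC1(COC(C)=O)C[C:8](=[O+:9][O-:1])C1>>CC(=O)OCC1(COC(C)=O)C[C:8]2(C1)[O:9][O:1]2`. As drawn, from left to right, this step is a closure of a carbonyl oxide to a dioxirane.

The reactant is a cyclobutane, a four-membered ring of carbon atoms, and each of its two side arms is a methylene joined through oxygen to an acetyl group. The reacting end is drawn with two formal charges of opposite sign inside one neutral molecule: O9 bears the plus charge and the terminal oxygen O1 bears the minus charge. C8 is doubly bonded to O9 and carries no hydrogen. The product is a neutral spiro compound with no formal charges anywhere: a dioxirane, a three-membered ring of one carbon and two oxygens, shares its carbon with the four-membered ring.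

Now the bonds. C8-O1 forms, and this new bond is what closes the three-membered ring. C8-O9 drops to a single bond, and it stays in place as a bond of the new ring. As drawn, no bond is gone on the product side. C8 goes from three bonded neighbours to four, and O1 goes from one bonded neighbour to two. C8 ends as the spiro centre, the one atom common to both rings.

The class is one in which one molecule becomes another; the two reaction energies told here are taken between the reactant and the product, each at its lowest located minimum, as the product side's energy less the reactant side's; a single level serves throughout, B3LYP-D3(BJ)/def2-SVP in the gas phase, for geometries and harmonic frequencies too. For this step the calculation gives a reaction energy of -20.4 kcal/mol in electronic energy and of -20.1 kcal/mol with zero-point energy: its correction is +0.3 kcal/mol. Zero-point energy is what vibrations hold even at absolute zero, and the correction is its change from the reactant side to the product side; the number of molecules stays the same, so no free motion is traded for vibration: the correction comes from vibrations that have grown stiffer or softer. Class aside, over 17,607 computed steps in which one molecule becomes another, none larger than 26 non-hydrogen atoms, the median correction is 0.0 kcal/mol, four in five from -0.9 kcal/mol to +1.9 kcal/mol; for a step whose class is not counted, that gives the rule by the count of molecules: the electronic reaction energy as it stands, margin 1.9 kcal/mol. +0.6 kcal/mol is the median correction of 32 counted steps of this one class; four in five of them lie from +0.3 kcal/mol to +0.8 kcal/mol; the step told here stands at the lower end of that range. With the class known, add 0.6 kcal/mol to a further step's electronic reaction energy to get the one with zero-point energy, with a margin of 0.3 kcal/mol, and at least four in five of the counted corrections lie that near the median; what the margin covers is the correction's spread, not the error of a reaction energy. This step by the count of molecules: -20.4 kcal/mol unchanged, against -20.1 kcal/mol from the calculation, a gap of 0.3 kcal/mol, inside the count's margin of 1.9 kcal/mol. With the class's median instead, -20.4 kcal/mol plus 0.6 kcal/mol makes -19.8 kcal/mol, 0.3 kcal/mol away from the computed -20.1 kcal/mol, inside the class's margin of 0.3 kcal/mol; here the two rules come equally near.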